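Start with the drawing and with what hangs on each reacting atom. The diazo compound is `C[C:9](C)=[N+:7]=[N-:2]`. Its carbon C9 carries two methyl groups and no hydrogen, and it is bonded to N7, the middle nitrogen with the formal plus charge. N2 stands at the end of the chain, carries the formal minus charge and has no group on it at all. The alkyne is `CC(C)(C)C[C:6]#[CH:4]`. C4 carries a single hydrogen. C6 carries a neopentyl group: a methylene, then a quaternary carbon with three methyl groups. C9 and N2 are the two ends of the diazo chain, and C4 and C6 are the two ends of the triple bond. That leaves two ways to pair them.

One way is drawn as `C[C:9](C)=[N+:7]=[N-:2].CC(C)(C)C[C:6]#[CH:4]>>CC(C)(C)C[C:6]1=[CH:4][C:9](C)(C)[N:7]=[N:2]1`. Here C9-C4 forms and N2-C6 forms, and the product is `CC(C)(C)CC1=CC(C)(C)N=N1`. The ring carbon with the neopentyl group stands next to nitrogen, and this path goes by the name substituted carbon at nitrogen. The other way is drawn as `C[C:9](C)=[N+:7]=[N-:2].CC(C)(C)C[C:6]#[CH:4]>>CC(C)(C)C[C:6]1=[CH:4][N:2]=[N:7][C:9]1(C)C`. Here C9-C6 forms and N2-C4 forms, and the product is `CC(C)(C)C[C:6]1=[CH:4][N:2]=[N:7][C:9]1(C)C`. The ring carbon with the neopentyl group is now bonded to C9, and this path goes by the name substituted carbon at carbon. Both products have a five-membered ring of three carbons and two nitrogens. In both, C9 keeps its two methyl groups, C4 keeps its hydrogen, C4-C6 drops to a double bond, and C9-N7 drops to a single bond.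

Which pairing would one pick from the drawing alone? The forecaster reasoned that the two methyl groups on C9 would push electron density toward that carbon. It reasoned that C9 would be the nucleophilic end of the dipole. The forecaster thought that the alkyne would be the electron-accepting partner. It argued that the alkyl chain on C6 would raise the density there and leave C4 as the electrophilic carbon, which is probably mistaken, since an alkyl group usually pushes the π density toward the far carbon, here C4. The forecaster expected that C9 would pair with C4 and N2 with C6. The forecaster pictured the two methyl groups on C9 running up against the branched chain on the path that joins C9 to C6. The forecaster expected that the substituted carbon at nitrogen path would have the lower barrier. It judged that the methyl groups against the chain would add a further increment to the electronic bias it had assumed. It guessed a gap in favour of that path on those two grounds.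

The setting, unless another is named: electronic energy, ωB97M-V/def2-TZVP//B3LYP-D3(BJ)/def2-SVP, the gas phase, with a barrier measured from the separated molecules. On the order of the two barriers, the blind forecast that the substituted carbon at nitrogen path would have the lower barrier holds: the barrier in electronic energy above the separated molecules at ωB97M-V/def2-TZVP//B3LYP-D3(BJ)/def2-SVP in the gas phase on the substituted carbon at nitrogen path, 12.6 kcal/mol, is lower than that on the substituted carbon at carbon path, 14.2 kcal/mol. The blind forecast of 2.5 kcal/mol for the gap by which the substituted carbon at nitrogen path would lie below the other, both barriers taken in electronic energy above the separated molecules at ωB97M-V/def2-TZVP//B3LYP-D3(BJ)/def2-SVP in the gas phase, came out 0.9 kcal/mol too large, which counts as a hit.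

Now the two saddle points themselves, one at a time. By bond order is meant the Wiberg bond order in the IAO basis, at B3LYP-D3(BJ)/def2-SVP. The transition state that pairs C9 with C4 has 2.23 Å for C9-C4 and 2.39 Å for N2-C6 at the transition state of the substituted carbon at nitrogen path. C9-C4 stands at 29% of its change in bond order, and N2-C6 stands at 21% of its change in bond order. The transition state that pairs C9 with C6 has 2.32 Å for C9-C6 and 2.26 Å for N2-C4 at the transition state of the substituted carbon at carbon path. C9-C6 stands at 28% of its change in bond order, and N2-C4 stands at 25% of its change in bond order. How far along the way do these two structures stand? The transition state is early in both paths.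

Back to the energies of the two paths. The barrier in electronic energy above the separated molecules at ωB97M-V/def2-TZVP//B3LYP-D3(BJ)/def2-SVP in the gas phase of the substituted carbon at nitrogen path lies 1.6 kcal/mol below that of the substituted carbon at carbon path. Which of the two comes out in front here? The substituted carbon at nitrogen path is favoured over the substituted carbon at carbon path, of the paths computed. Beyond the saddle points lie the two ring products. The reaction energy in electronic energy between the separate, relaxed molecules of the two sides at ωB97M-V/def2-TZVP//B3LYP-D3(BJ)/def2-SVP in the gas phase on the substituted carbon at carbon path, -57.5 kcal/mol, is higher than that on the substituted carbon at nitrogen path, -59.6 kcal/mol. A second pair of barrier figures stands beside the first. The barrier in electronic energy above the separated molecules at B3LYP-D3(BJ)/def2-SVP in the gas phase on the substituted carbon at carbon path, 11.4 kcal/mol, is higher than that on the substituted carbon at nitrogen path, 9.9 kcal/mol.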